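A: Here is the structure: `Cc1c(-c2ccccc2)ccnc1-c1nc2c(s1)C[N:1]([C@H:2]1[CH2:3][CH2:7][C@H:8]([C:6](=O)O)[CH2:4][CH2:5]1)CC2`.

B: OrbMol v2 (a neural network potential) provided coordinates and energies.

A: Begin at the far end, at the phenyl ring on the pyridine ring. The methyl group sits on the next pyridine carbon, and the carbon after that, beside the ring nitrogen, bonds to a thiazole ring.

B: The thiazole shares an edge with a saturated ring that holds N1. That nitrogen is the link onward, for N1 bonds to C2 of a cyclohexane ring.

A: Walk that ring for me.

B: It runs C2-C3-C7-C8-C4-C5, and C5 bonds back to C2. C3 and C5 flank C2, while C7 and C4 flank C8. Across the ring from C2, C8 carries the carboxylic acid through C6.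

A: The step is a cyclohexane ring passing out of its chair.

B: The drawing fixes the configuration at C2 and at C8, yet it leaves the ring shape open. Where does the ring begin: with both substituents axial, or both equatorial?

A: The chair is the one in which N1 on C2 is equatorial and C6 on C8 is equatorial.

B: And what shape does the ring take at each end of the step?

A: From the chair the ring goes over to a twist-boat.

B: How far does the puckering change along the path?

A: The total pucker of the ring goes from 0.58 Å in the chair to 0.60 Å in the transition state and to 0.80 Å in the twist-boat.

B: What does the step cost in energy, and where does it finish?

A: The scale is gas-phase electronic energy, from the starting minimum.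

B: This step carries a barrier of 10.7 kcal/mol.

A: The path started from one starting conformer.

B: The end lies 4.9 kcal/mol above the start.

A: The potential was fitted to ωB97M-V with def2-TZVPD.

B: The same profile gives 5.8 kcal/mol for the reverse step.

A: The opposite chair lies beyond this step and was left out.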